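The reactant `CO/C=[C:1](/N)[CH2:4][NH2:8]` carries a methoxy group on one carbon of its double bond. The other alkene carbon, C1, bears an amino group and the aminomethyl carbon C4. On C4 sit the hydrogen H4 and the nitrogen N8. The labelled reaction is `CO/C=[C:1](/N)[CH2:4][NH2:8]>>[NH2+:8]=[CH-:4].CO/C=[CH:1]/N`.

Which bonds must change? The bond C4-C1 breaks, C4-H4 breaks, and C1-H4 forms. The atoms C1, H4 and C4 make a ring of three atoms at the transition state. The products are `[CH-:4]=[NH2+:8]`, a one-carbon fragment with formal charges on C4 and N8, and `CO/C=[CH:1]/N`, in which the former H4 stands on C1.

What would one expect from the structures alone? The forecaster reasoned that the one-carbon fragment is a species of high energy, so that the transition state should come late. It reasoned that C4 could release its hydrogen only once the carbon-carbon bond had stretched. The hydrogen was expected to pass through a bridging arrangement between both carbons, so that the loss of C4-H4 and the making of C1-H4 would go together. The forecaster pictured a path in two stages, with the carbon-carbon stretch expected as the opening stage and the hydrogen shift expected near the top. For the barrier, the forecaster assumed the cost of making the fragment plus an additional amount.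

Two conventions are needed for the walk along the path. For the energies, what follows is electronic energy at B3LYP-D3(BJ)/def2-SVP in the gas phase wherever nothing else is named, with each barrier counted from the minimum at the reactant end of the path. For the bonds, by bond order is meant the Wiberg bond order in the IAO basis, by charge the IAO charge.

Where do the three reacting atoms stand near the start of the stretch? The thing to look at is the distance from H4 to C1 beside the length of the carbon-carbon bond: 3% into the stretch of the path in which the bonds change, the electronic energy at B3LYP-D3(BJ)/def2-SVP in the gas phase stands at 30.5 kcal/mol above the minimum at the reactant end of the path; C1-H4 is 2.42 Å long (bond order 0.00), C4-H4 is 1.09 Å long (0.95), C4-C1 is 1.96 Å long (0.81).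

The next place to look is the top of the path, where H4 sits between its two carbons. There, 56% into that stretch the energy stands at 77.8 kcal/mol; C1-H4 is 1.50 Å long (bond order 0.29), C4-H4 is 1.21 Å long (0.64), C4-C1 is 2.34 Å long (0.44).

Where does the transition state lie? In the calculation, the transition state comes at 56% of the stretch of the path in which the bonds change. On its position: the blind forecast that the transition state would be late does not hold: judged by how far the bond changes have come, the transition state is central.

How far have the three bonds come at that point? The calculation finds that at the transition state, C4-C1 is further along than C1-H4, and that C4-H4 and C1-H4 are about equally far along at the transition state.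

Do the two bonds to H4 change together along the path? On the sequence: the blind forecast that the two bonds would change together along the path is left without a verdict here.

What is the shape of the path as a whole? On that question, the forecast that the path would run in two stages does not hold: the path runs in one stage.

How high is the climb? The calculation gives a barrier in electronic energy above the minimum at the reactant end of the path at B3LYP-D3(BJ)/def2-SVP in the gas phase that comes to 77.8 kcal/mol. On the same geometry, the second level gives a barrier in electronic energy above the minimum at the reactant end of the path at ωB97M-V/def2-TZVP//B3LYP-D3(BJ)/def2-SVP in the gas phase that comes to 84.7 kcal/mol. On the height: the blind forecast of 66.0 kcal/mol for the barrier in electronic energy above the minimum at the reactant end of the path at B3LYP-D3(BJ)/def2-SVP in the gas phase came out 11.8 kcal/mol too low.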